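`COC(=O)c1ccc([C:8](=[CH2:3])[CH2:1][S@@:2](C)=[O:4])cc1`

C1 is a methylene carbon that joins S2 to C8. S2 holds a methyl group and a double bond to O4. C8 carries the methylene end C3 through a double bond, and it also carries a benzene ring whose para position holds a methyl ester group. The step as drawn is `COC(=O)c1ccc([C:8](=[CH2:3])[CH2:1][S@@:2](C)=[O:4])cc1>>COC(=O)c1ccc([C:8]([CH2:3][O:4][S:2]C)=[CH2:1])cc1`. Across it, C3-O4 forms and C1-S2 breaks, C8-C1 rises to a double bond, C3-C8 drops to a single bond, and S2-O4 drops to a single bond. The reacting atoms form a ring of five atoms at the transition state.

The step drawn here, read from left to right, is a [2,3]-sigmatropic rearrangement of an allylic sulfoxide or selenoxide (the Mislow-Evans type).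

The forecaster reasoned that bond making and bond breaking share one cyclic arrangement, so the barrier should stay within thermal reach. The forecaster expected the ester group to nudge the barrier up, since it should draw electron density from C3, and mistakenly took this to make the attack of oxygen harder, though a nucleophilic oxygen generally attacks an electron-poorer carbon more easily. The forecaster judged conjugation with the ring and the alkene substitution to be balanced between the two ends. It reasoned that a strongly polar sulfoxide bond would give way to a weaker sulfur-oxygen single bond, and that the product would lack any compensating stabilization. The reaction should therefore be uphill.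

How high is the saddle point? The setting, unless another is named: electronic energy, ωB97M-V/def2-TZVP//B3LYP-D3(BJ)/def2-SVP, the gas phase, with a barrier measured from the reactant at its lowest located minimum. The calculation finds a barrier of 25.7 kcal/mol at ωB97M-V/def2-TZVP//B3LYP-D3(BJ)/def2-SVP in the gas phase, in electronic energy, above the reactant at its lowest located minimum. The blind forecast of 24.0 kcal/mol for the barrier in electronic energy above the reactant at its lowest located minimum at ωB97M-V/def2-TZVP//B3LYP-D3(BJ)/def2-SVP in the gas phase turned out 1.7 kcal/mol too low, which counts as a hit.

The same saddle point carries other numbers as the kind of energy changes. The first step along this line brings a barrier of 24.7 kcal/mol at ωB97M-V/def2-TZVP//B3LYP-D3(BJ)/def2-SVP in the gas phase, in electronic energy with zero-point energy, above the reactant at its lowest located minimum. Next comes a barrier of 24.5 kcal/mol at ωB97M-V/def2-TZVP//B3LYP-D3(BJ)/def2-SVP in the gas phase, in enthalpy, above the reactant at its lowest located minimum. The quantity that governs the rate of a step is the difference between the transition state and the reactant in a stated standard state. For this step the computed value is a barrier of 25.2 kcal/mol at ωB97M-V/def2-TZVP//B3LYP-D3(BJ)/def2-SVP in the gas phase, in free energy (harmonic, 1 atm), above the reactant at its lowest located minimum. The treatment of the low modes leads to a barrier of 24.9 kcal/mol at ωB97M-V/def2-TZVP//B3LYP-D3(BJ)/def2-SVP in the gas phase, in free energy (low modes after Grimme, 1 atm), above the reactant at its lowest located minimum. A switch of standard state yields a barrier of 25.2 kcal/mol at ωB97M-V/def2-TZVP//B3LYP-D3(BJ)/def2-SVP in the gas phase, in free energy (harmonic, 1 M), above the reactant at its lowest located minimum. The same switch, applied to the treated low modes, yields a barrier of 24.9 kcal/mol at ωB97M-V/def2-TZVP//B3LYP-D3(BJ)/def2-SVP in the gas phase, in free energy (low modes after Grimme, 1 M), above the reactant at its lowest located minimum.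

The count can also begin where the path itself begins. That zero gives a barrier of 24.9 kcal/mol at ωB97M-V/def2-TZVP//B3LYP-D3(BJ)/def2-SVP in the gas phase, in electronic energy, above the minimum at the reactant end of the path.

Where does the step lead? The path has a reaction energy of 0.8 kcal/mol at ωB97M-V/def2-TZVP//B3LYP-D3(BJ)/def2-SVP in the gas phase, in electronic energy, between the minima at the two ends of the path. The geometry method gives a reaction energy of -11.5 kcal/mol at B3LYP-D3(BJ)/def2-SVP in the gas phase, in electronic energy, between the minima at the two ends of the path. The step also has a reaction energy of 1.5 kcal/mol at ωB97M-V/def2-TZVP//B3LYP-D3(BJ)/def2-SVP in the gas phase, in electronic energy, between the reactant and the product, each at its lowest located minimum. The blind forecast of 9.0 kcal/mol for the reaction energy in electronic energy between the reactant and the product, each at its lowest located minimum at ωB97M-V/def2-TZVP//B3LYP-D3(BJ)/def2-SVP in the gas phase turned out 7.5 kcal/mol too high.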